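`CO[C:5]([O:3][CH2:7][C:2](Oc1ccccc1)=[CH2:9])=[CH2:1]`

Two bonds to track: C1-C9 has to form and O3-C7 has to break, in `CO[C:5]([O:3][CH2:7][C:2](Oc1ccccc1)=[CH2:9])=[CH2:1]>>CO[C:5](=[O:3])[CH2:1][CH2:9][C:2](Oc1ccccc1)=[CH2:7]`.

Reading the left side: C1 is the methylene end of a double bond to C5, and C5 carries the methoxy group and O3. O3 is bonded to C7, a methylene joined to C2. C2 carries the phenoxy group and a double bond to C9. So C1, C5, O3, C7, C2 and C9 make an open chain of six atoms with C1 and C9 at its ends, and the new bond joins those ends.

On the right side, C5-O3 rises to a double bond, so C5 is the carbonyl carbon of a methyl ester. C1-C5 drops to a single bond. C7-C2 rises to a double bond and C2-C9 drops to a single bond, so the phenoxy group now stands on a double bond whose methylene end is C7. The methoxy group stays on C5, the phenoxy group stays on C2, and the benzene ring is drawn alike on both sides.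

As drawn, from left to right, this step is a Claisen-type [3,3]-sigmatropic rearrangement of an allyl vinyl or allyl aryl ether, sulfide or amine.

The saddle point and the minima on both sides were optimised at B3LYP-D3(BJ)/def2-SVP in gas phase. At that saddle point the reacting atoms form a ring of six atoms, in a chair shape. B3LYP/def2-SVP and ωB97M-V/def2-TZVP are single points on those geometries.

What do I want at hand later? How high is the barrier at the geometry's own level, what do the two single-point levels give for it, and how far does each stand from the geometry's own number? And what about the reaction energy?

What follows is electronic energy at B3LYP-D3(BJ)/def2-SVP in the gas phase, with each barrier counted from the reactant at its lowest located minimum, wherever nothing else is named.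

The step as drawn has a barrier of 22.6 kcal/mol at B3LYP-D3(BJ)/def2-SVP in the gas phase, in electronic energy, above the reactant at its lowest located minimum. On the same structures, the calculation also yields a barrier of 24.0 kcal/mol at B3LYP/def2-SVP//B3LYP-D3(BJ)/def2-SVP in the gas phase, in electronic energy, above the reactant at its lowest located minimum. The third number for this saddle point is a barrier of 28.2 kcal/mol at ωB97M-V/def2-TZVP//B3LYP-D3(BJ)/def2-SVP in the gas phase, in electronic energy, above the reactant at its lowest located minimum.

Now the reaction energies, for `C=C(COC(=C)OC)Oc1ccccc1` going to `C=C(CCC(=O)OC)Oc1ccccc1`. This pair of minima has a reaction energy of -38.7 kcal/mol at B3LYP-D3(BJ)/def2-SVP in the gas phase, in electronic energy, between the reactant and the product, each at its lowest located minimum. The step also carries a reaction energy of -38.7 kcal/mol at B3LYP/def2-SVP//B3LYP-D3(BJ)/def2-SVP in the gas phase, in electronic energy, between the reactant and the product, each at its lowest located minimum. The last of the three is a reaction energy of -39.2 kcal/mol at ωB97M-V/def2-TZVP//B3LYP-D3(BJ)/def2-SVP in the gas phase, in electronic energy, between the reactant and the product, each at its lowest located minimum.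

Back to the barrier, for the shifts. Taking the levels in the same order, with B3LYP-D3(BJ)/def2-SVP as the reference, B3LYP/def2-SVP//B3LYP-D3(BJ)/def2-SVP gives a barrier, counted from the reactant at its lowest located minimum, that is 1.4 kcal/mol higher, in electronic energy in the gas phase. And for the remaining level, with B3LYP-D3(BJ)/def2-SVP as the reference, ωB97M-V/def2-TZVP//B3LYP-D3(BJ)/def2-SVP gives a barrier, counted from the reactant at its lowest located minimum, that is 5.6 kcal/mol higher, in electronic energy in the gas phase.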